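`COC/[N:9]=[C:2](\C)[N:5]=[N+:3]=[N-:6]`

Notes to self, on what "the barrier" means for this closure. The methoxymethyl group sits on N9, and N9 is double-bonded to C2. C2 carries the methyl group and is also bonded to N5. N5 is the inner end of the azide chain of N5, N3 and N6, with the formal plus charge on N3 and the formal minus charge on N6. The step as drawn is `COC/[N:9]=[C:2](\C)[N:5]=[N+:3]=[N-:6]>>COC[n:9]1[c:2](C)[n:5][n:3][n:6]1`.

As drawn, from left to right, this step is an azide-tetrazole ring closure.

N6 reaches across to N9, and N9-N6 is the one new bond. Nothing breaks as drawn. The product is a five-membered ring of four nitrogens and one carbon, and it keeps the methoxymethyl group and the methyl group.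

So what is open? How high is the climb to the saddle point? From where is it counted? What do other levels make of the same geometries, and what does a continuum solvent do to it? And where does the step end?

Unless something else is named, an energy here is an electronic energy at ωB97M-V/def2-TZVP on geometries from B3LYP-D3(BJ)/def2-SVP in the gas phase, and a barrier is counted from the reactant at its lowest located minimum. The closure faces a 13.9 kcal/mol barrier in electronic energy above the reactant at its lowest located minimum at ωB97M-V/def2-TZVP//B3LYP-D3(BJ)/def2-SVP in the gas phase.

Now the starting point. One molecule reacts here, so there is no pair of partners to count from. The path does have a minimum at its reactant end, and that is a starting point of its own. From there the calculation has a 13.5 kcal/mol barrier in electronic energy above the minimum at the reactant end of the path at ωB97M-V/def2-TZVP//B3LYP-D3(BJ)/def2-SVP in the gas phase.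

Next, the level, keeping the geometries fixed. Side by side, the barrier in electronic energy above the reactant at its lowest located minimum in the gas phase, always with the saddle point and the minima on both sides as optimised at B3LYP-D3(BJ)/def2-SVP, comes to 13.3 kcal/mol at B3LYP-D3(BJ)/def2-SVP, 14.0 kcal/mol at B3LYP-D3(BJ)/def2-TZVP, 14.3 kcal/mol at ωB97X-D/6-311+G(d,p), 14.6 kcal/mol at ωB97X-D/def2-SVP and 13.9 kcal/mol at ωB97M-V/def2-TZVP.

Now the shifts against the geometry's own level. Going from B3LYP-D3(BJ)/def2-SVP to B3LYP-D3(BJ)/def2-TZVP//B3LYP-D3(BJ)/def2-SVP, in electronic energy in the gas phase, moves the barrier, counted from the reactant at its lowest located minimum, by 0.7 kcal/mol, which counts as about the same. Likewise, going from B3LYP-D3(BJ)/def2-SVP to ωB97X-D/6-311+G(d,p)//B3LYP-D3(BJ)/def2-SVP, in electronic energy in the gas phase, moves the barrier, counted from the reactant at its lowest located minimum, by 1.0 kcal/mol, which counts as about the same. For the third comparison, going from B3LYP-D3(BJ)/def2-SVP to ωB97X-D/def2-SVP//B3LYP-D3(BJ)/def2-SVP, in electronic energy in the gas phase, raises the barrier, counted from the reactant at its lowest located minimum, by 1.3 kcal/mol.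

Solvent comes last, with two continuum models for each of two solvents. For the first solvent, going from the gas phase to a conductor-like polarizable continuum model of acetonitrile at B3LYP-D3(BJ)/def2-SVP, in electronic energy, moves the barrier, counted from the reactant at its lowest located minimum, by 0.5 kcal/mol, which counts as about the same. With its other model, going from the gas phase to the SMD (solvation model based on density) continuum model of acetonitrile at B3LYP-D3(BJ)/def2-SVP, in electronic energy, moves the barrier, counted from the reactant at its lowest located minimum, by 0.1 kcal/mol, which counts as about the same. For the second solvent, going from the gas phase to a conductor-like polarizable continuum model of toluene at B3LYP-D3(BJ)/def2-SVP, in electronic energy, moves the barrier, counted from the reactant at its lowest located minimum, by 0.3 kcal/mol, which counts as about the same. With its other model, going from the gas phase to the SMD (solvation model based on density) continuum model of toluene at B3LYP-D3(BJ)/def2-SVP, in electronic energy, moves the barrier, counted from the reactant at its lowest located minimum, by 0.1 kcal/mol, which counts as about the same.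

Last question: where does the step lead?

The closure has a reaction energy in electronic energy between the minima at the two ends of the path at ωB97M-V/def2-TZVP//B3LYP-D3(BJ)/def2-SVP in the gas phase that comes to -23.3 kcal/mol.

The same closure shows a reaction energy in electronic energy between the minima at the two ends of the path at B3LYP-D3(BJ)/def2-SVP in the gas phase that comes to -17.7 kcal/mol.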